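Let us begin at the reactant end of the path, with every bond still as drawn, and put the whole step on the board: `C1CC[S:4]C1.COC(=O)[CH2:1][Br:7]>>COC(=O)[CH2:1][S+:4]1CCCC1.[Br-:7]`. As drawn, from left to right, this step is a bimolecular alkylation of a sulfide by an alkyl halide to a sulfonium salt.

Take the left side one partner at a time. In `C1CC[S:4]C1` we see S4 as the one heteroatom of a saturated five-membered ring, bonded to two ring carbons and carrying no formal charge. In `COC(=O)[CH2:1][Br:7]` we see C1 as a methylene carbon with two heavy neighbours, the carbonyl carbon of the ester group and Br7. Now the right side. In `COC(=O)[CH2:1][S+:4]1CCCC1` S4 holds three carbons, the two of the ring and C1, and it bears a formal positive charge. Br7 stands alone in `[Br-:7]` with a formal negative charge. The two neutral partners on the left thus become a pair of ions on the right. So we write two changes: S4-C1 forms and C1-Br7 breaks. S4 keeps both of its ring bonds, and C1 keeps its bond to the carbonyl carbon. C1 is the atom that the two changing bonds share, with S4 on one hand and Br7 on the other.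

Two conventions go on the board now. What follows is electronic energy at B3LYP-D3(BJ)/ma-def2-SVP (with p functions on hydrogen) in a conductor-like polarizable continuum model of acetonitrile wherever nothing else is named, with each barrier counted from the complex of the two partners; the geometries were optimised in that medium too. Bond orders are Wiberg bond orders in the IAO basis and charges are IAO charges.

We walk the path now, from the reactant end toward the product end. Along the path the bonds change in one stage. Where does the transition state lie? The transition state lies at 47% of the stretch of the path in which the bonds change. How do the bond changes place it? Judged by how far the bond changes have come, the transition state is central. And how high does it stand? The calculation gives a barrier of 11.5 kcal/mol in electronic energy above the complex of the two partners at B3LYP-D3(BJ)/ma-def2-SVP (with p functions on hydrogen) in a conductor-like polarizable continuum model of acetonitrile. Beside that barrier we set a barrier of 18.3 kcal/mol in electronic energy above the complex of the two partners at ωB97M-V/def2-TZVP//B3LYP-D3(BJ)/ma-def2-SVP (with p functions on hydrogen) in a conductor-like polarizable continuum model of acetonitrile.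

We turn now to C1 and its two neighbours, S4 and Br7: at 52% of the stretch of the path in which the bonds change the electronic energy at B3LYP-D3(BJ)/ma-def2-SVP (with p functions on hydrogen) in a conductor-like polarizable continuum model of acetonitrile is 11.3 kcal/mol above the complex of the two partners, with S4-C1 at 2.40 Å (bond order 0.45), C1-Br7 at 2.52 Å (0.40).

Then we stay with S4-C1 and C1-Br7 and walk on along the path: at 95% of that stretch the energy is -1.5 kcal/mol, with S4-C1 at 1.94 Å (bond order 0.88), C1-Br7 at 2.92 Å (0.06). At 95% of that stretch the path is not yet at its end: the energy there lies 8.8 kcal/mol above the minimum at the product end of the path. We find a reaction energy of -10.3 kcal/mol in electronic energy between the minima at the two ends of the path at B3LYP-D3(BJ)/ma-def2-SVP (with p functions on hydrogen) in a conductor-like polarizable continuum model of acetonitrile.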